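We stand at the reactant end of the path and write the whole step on the board, so that everyone has the same atoms in view: `C[N:6](C)[C:8][CH3:2]>>C[N:6](C)[CH:8]=[CH2:2]`. Let us read the left side slowly. N6 carries two methyl groups and is joined to C8. C8 has just two neighbours, N6 and C2, and it holds no hydrogen at all. C2 is a methyl carbon, and H2 is one of its three hydrogens. Now the right side. C8 has three neighbours there, N6, C2 and the former H2, and C2 is a methylene end joined to C8 by a double bond. N6 keeps its two methyl groups on both sides of the arrow.

The step drawn here, read from left to right, is a 1,2-shift of hydrogen in a singlet carbene.

Let us list what the drawing demands. H2-C2 breaks. H2-C8 forms. C2-C8 rises to a double bond. One bond to hydrogen is lost and one is made, and the same hydrogen, H2, appears in both. We carry two matters with us along the path: the height of its top and the place of the transition state on it.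

We fix our terms now, at the point where numbers come in. Unless something else is named, an energy here is an electronic energy at B3LYP-D3(BJ)/def2-SVP in the gas phase, and a barrier is counted from the minimum at the reactant end of the path. By bond order is meant the Wiberg bond order in the IAO basis.

H2 is the atom to watch on this walk, and each stop gives us two distances to it, one from C8 and one from C2. Where does H2 stand, seen from C8 and from C2, at our opening stop on the path? At 6% of the stretch of the path in which the bonds change the electronic energy at B3LYP-D3(BJ)/def2-SVP in the gas phase is 8.3 kcal/mol above the minimum at the reactant end of the path, with H2-C8 at 1.75 Å (bond order 0.07), H2-C2 at 1.13 Å (0.86).

We walk on, keeping our eye on H2 between C8 and C2, up to the top of the path. How high is that top? The calculation finds a barrier of 29.5 kcal/mol in electronic energy above the minimum at the reactant end of the path at B3LYP-D3(BJ)/def2-SVP in the gas phase. Beside it stands a barrier of 31.1 kcal/mol in electronic energy above the minimum at the reactant end of the path at ωB97M-V/def2-TZVP//B3LYP-D3(BJ)/def2-SVP in the gas phase.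

Our curve on the board still needs its mark for the saddle point. Where does the transition state lie? The transition state lies at 54% of the stretch of the path in which the bonds change. Judged by how far the bond changes have come, the transition state is central. On the board we draw the curve accordingly. The path has a single stage.

We go on along the path, on the other side of the saddle point. Our eye goes back to H2, with C8 on one side and C2 on the other. At 74% of the stretch of the path in which the bonds change the electronic energy at B3LYP-D3(BJ)/def2-SVP in the gas phase is 21.8 kcal/mol above the minimum at the reactant end of the path, with H2-C8 at 1.19 Å (bond order 0.74), H2-C2 at 1.54 Å (0.19).

At 74% of that stretch the path is not yet at its end: the energy there lies 55.9 kcal/mol above the minimum at the product end of the path. The whole step has a reaction energy in electronic energy between the minima at the two ends of the path at B3LYP-D3(BJ)/def2-SVP in the gas phase that comes to -34.1 kcal/mol.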